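Look first at what is drawn. The diene `C/[CH:1]=[CH:9]/[CH:2]=[CH:4]/OC(C)=O` is the same in both reactions: it has a methyl group on C1 and an acetoxy group on C4. Its partner is `[CH2:8]=[CH:7]C(=O)C(F)(F)F` in one member and `[CH2:8]=[CH:7]C=O` in the other. What do these two partners share? A vinyl unit, with a methylene end at C8 and a carbonyl group on C7. What differs? The group on C7 is trifluoroacetyl in one member and formyl in the other, a trifluoromethyl group against a hydrogen on the carbonyl carbon. Now count the bonds. You can see that two bonds form, C1-C8 and C4-C7, and a ring of six atoms closes. In the same step C9-C2 rises to a double bond, and C1-C9, C2-C4 and C8-C7 each drop to a single bond. The varied group therefore stands on an atom that gains a bond.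

What might this change do? The forecaster reasoned that the trifluoromethyl group would draw density out of the carbonyl and through it out of the C7-C8 double bond. The forecaster expected a stronger orbital interaction with the diene, and it expected the lower barrier for the trifluoroacetyl member. The forecaster also guessed the size of the gap.

Unless something else is named, an energy here is an electronic energy at ωB97M-V/def2-TZVP on geometries from B3LYP-D3(BJ)/def2-SVP in the gas phase, and a barrier is counted from the separated molecules. The blind forecast that the trifluoroacetyl member would have the lower barrier holds: the barrier in electronic energy above the separated molecules at ωB97M-V/def2-TZVP//B3LYP-D3(BJ)/def2-SVP in the gas phase for the trifluoroacetyl member, 14.0 kcal/mol, is lower than that for the formyl member, 19.1 kcal/mol. Concerning the size of the gap, the blind forecast of 4.0 kcal/mol for the gap by which the trifluoroacetyl member would lie below the other, both barriers taken in electronic energy above the separated molecules at ωB97M-V/def2-TZVP//B3LYP-D3(BJ)/def2-SVP in the gas phase, came out 1.1 kcal/mol too small, which counts as a hit. In the calculation, going from the formyl group on C7 to the trifluoroacetyl group, the barrier in electronic energy above the separated molecules at ωB97M-V/def2-TZVP//B3LYP-D3(BJ)/def2-SVP in the gas phase of the trifluoroacetyl member lies 5.1 kcal/mol below that of the formyl member.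

Now you look at each transition state. Both are exo, with the carbonyl group on C7 s-cis to the C7-C8 double bond and the reacting atoms in a ring of six. Before you read the bonds, one convention: bond orders are Wiberg bond orders in the IAO basis and charges are IAO charges, at B3LYP-D3(BJ)/def2-SVP. The transition state is early in both members.

The varied group stands on C7. What, then, of C4-C7? C4-C7 at the transition state of the formyl member, 2.50 Å, is shorter than that bond at the transition state of the trifluoroacetyl member, 2.61 Å. And the other new bond, C1-C8? Here the calculation has C1-C8 at 2.07 Å at the transition state of the formyl member, beside C1-C8 at 2.04 Å at the transition state of the trifluoroacetyl member. Within each member, C1-C8 is further along than C4-C7 at the transition state of the formyl member, and at the transition state of the trifluoroacetyl member, C4-C7 is less advanced than C1-C8.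

Turn to the charges: the two members are about the same in the charge on C1, the charge on C4, the charge on C8 and the charge on C7, all at the transition state. Where does the step end? The reaction energy in electronic energy between the separate, relaxed molecules of the two sides at ωB97M-V/def2-TZVP//B3LYP-D3(BJ)/def2-SVP in the gas phase for the formyl member, -44.3 kcal/mol, is higher than that for the trifluoroacetyl member, -45.5 kcal/mol. And with the method that supplied the geometries? The barrier in electronic energy above the separated molecules at B3LYP-D3(BJ)/def2-SVP in the gas phase for the trifluoroacetyl member, 5.2 kcal/mol, is lower than that for the formyl member, 11.7 kcal/mol.

Does the C4-C7 distance at the transition state go along with the barrier here?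

In this pair the lower barrier in electronic energy above the separated molecules at ωB97M-V/def2-TZVP//B3LYP-D3(BJ)/def2-SVP in the gas phase goes with the longer C4-C7 distance at the transition state.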